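The question is how high the barrier is for the breakup of `CN(C)C(=O)[C@H:2]1[CH2:1][N:4](C)[C:9]1=O` into `C=CC(=O)N(C)C` and `CN=C=O`, and which number deserves that name.

Two bonds have to break, C2-C9 and C1-N4, and no bond has to be made between atoms that were apart. C2-C1 rises to a double bond, and N4-C9 rises to a double bond. The reactant is a four-membered ring with one nitrogen in it. Going round the ring from C1, the atoms are C2, C9 and N4, and N4 is bonded back to C1. The dimethylamide group stands on C2, a methyl group on N4 and the ring's carbonyl oxygen on C9. C1 and C2 leave as the alkene, with the dimethylamide group still on C2, while N4 and C9 leave as the isocyanate, with the methyl group on N4 and the oxygen on C9.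

The step drawn here, read from left to right, is a [2+2] cycloreversion of a beta-lactam to an alkene and an isocyanate.

Several questions are open. How high does the saddle point lie above the reactant in bare electronic energy? Where does it lie once zero-point energy, enthalpy and free energy take the place of that energy? What does the treatment of low modes change, and what does the standard state change? What do other levels give on the same geometries?

Energies are given in electronic energy at ωB97M-V/def2-TZVP//B3LYP-D3(BJ)/def2-SVP in the gas phase, unless something else is named, and a barrier is counted from the reactant at its lowest located minimum. The calculation finds a barrier of 58.6 kcal/mol in electronic energy above the reactant at its lowest located minimum at ωB97M-V/def2-TZVP//B3LYP-D3(BJ)/def2-SVP in the gas phase for this step.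

Zero-point energy is the first term to enter, and the step then shows a barrier of 55.1 kcal/mol in electronic energy with zero-point energy above the reactant at its lowest located minimum at ωB97M-V/def2-TZVP//B3LYP-D3(BJ)/def2-SVP in the gas phase. Next comes a barrier of 55.7 kcal/mol in enthalpy above the reactant at its lowest located minimum at ωB97M-V/def2-TZVP//B3LYP-D3(BJ)/def2-SVP in the gas phase. With every vibration treated as harmonic, the step shows a barrier of 53.1 kcal/mol in free energy (harmonic, 1 atm) above the reactant at its lowest located minimum at ωB97M-V/def2-TZVP//B3LYP-D3(BJ)/def2-SVP in the gas phase.

The treatment of low modes after Grimme places each vibration's entropy between that of a harmonic oscillator and that of a free rotor, the softer the vibration, the closer to the rotor, while zero-point energy and enthalpy stay harmonic. With that treatment the calculation arrives at a barrier of 54.2 kcal/mol in free energy (low modes after Grimme, 1 atm) above the reactant at its lowest located minimum at ωB97M-V/def2-TZVP//B3LYP-D3(BJ)/def2-SVP in the gas phase.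

The standard state remains. On the molar standard state, the harmonic treatment gives a barrier of 53.1 kcal/mol in free energy (harmonic, 1 M) above the reactant at its lowest located minimum at ωB97M-V/def2-TZVP//B3LYP-D3(BJ)/def2-SVP in the gas phase. The low modes after Grimme give a barrier of 54.2 kcal/mol in free energy (low modes after Grimme, 1 M) above the reactant at its lowest located minimum at ωB97M-V/def2-TZVP//B3LYP-D3(BJ)/def2-SVP in the gas phase.

As for the level of theory, the barrier in electronic energy above the reactant at its lowest located minimum in the gas phase, always with the saddle point and the minima on both sides as optimised at B3LYP-D3(BJ)/def2-SVP, comes to 56.5 kcal/mol at B3LYP-D3(BJ)/def2-SVP, 54.6 kcal/mol at B3LYP-D3(BJ)/6-31G(d), 58.8 kcal/mol at M06-2X/6-311+G(d,p), 66.0 kcal/mol at ωB97X-D/def2-SVP and 58.6 kcal/mol at ωB97M-V/def2-TZVP. Set against the geometry's own level, going from B3LYP-D3(BJ)/def2-SVP to B3LYP-D3(BJ)/6-31G(d)//B3LYP-D3(BJ)/def2-SVP, in electronic energy in the gas phase, lowers the barrier, counted from the reactant at its lowest located minimum, by 1.9 kcal/mol. On the same comparison, going from B3LYP-D3(BJ)/def2-SVP to M06-2X/6-311+G(d,p)//B3LYP-D3(BJ)/def2-SVP, in electronic energy in the gas phase, raises the barrier, counted from the reactant at its lowest located minimum, by 2.2 kcal/mol. Finally, going from B3LYP-D3(BJ)/def2-SVP to ωB97X-D/def2-SVP//B3LYP-D3(BJ)/def2-SVP, in electronic energy in the gas phase, raises the barrier, counted from the reactant at its lowest located minimum, by 9.5 kcal/mol.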